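`N[C:8](O)=[O:7].[H]/N=[C:5](\C)[NH2:9]`
`N[C:8](O)=[O:7].[H]/[N:2]=[C:5](\C)N`

Question: the same two reactants can combine across a ring of four atoms in two ways; which bonds change in each channel, how far have they come at the saddle point, and how high is each barrier?

The ring of reacting atoms has four members in both channels, and two of them are the same each time: the carbonyl carbon C8 and the carbonyl oxygen O7 of `N[C:8](O)=[O:7]`. A further member, C5, is the central carbon of the other reactant. The fourth member is a nitrogen on C5, and here the channels part. C5 carries two nitrogens, an amino nitrogen and an imine nitrogen.

Channel 2 uses the amino nitrogen, N9 in `[H]/N=[C:5](\C)[NH2:9]`. The bond N9-C8 forms, C5-O7 forms, and C5-N9 breaks. The bond C8-O7 drops to a single bond. The amino group is handed from C5 to C8, O7 takes its place on C5, and the product `[H]/N=C(\C)OC(N)(N)O` is an open chain that keeps the imine group.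

Channel 1 uses the imine nitrogen, N2 in `[H]/[N:2]=[C:5](\C)N`. The bond N2-C8 forms and C5-O7 forms. The bond C8-O7 drops to a single bond, and C5-N2 drops to a single bond. Nothing breaks, and the product `C[C@@]1(N)N[C@@](N)(O)O1` is a four-membered ring.

Three things are open. How far has each changing bond come at each saddle point? How evenly do the bonds of each channel change? How high is each barrier?

On the measure used, by bond order is meant the Wiberg bond order in the IAO basis, at B3LYP-D3(BJ)/def2-SVP on the data set's geometries. In channel 2, N9-C8 has made 78% of its change in bond order at the transition state of channel 2, and C5-O7 has made 55% of its change in bond order. For the breaking bond, C5-N9 has made 46% of its change in bond order. Between the new bond to nitrogen and the breaking bond, at the transition state of channel 2, N9-C8 is further along than C5-N9. As a whole, the three forming and breaking bonds have made 60% of their change in bond order on average at the transition state of channel 2.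

In channel 1, N2-C8 has made 84% of its change in bond order at the transition state of channel 1, and C5-O7 has made 31% of its change in bond order. Of this pair, N2-C8 is further along than C5-O7 at the transition state of channel 1. As a whole, the two forming bonds have made 58% of their change in bond order on average at the transition state of channel 1. On where the saddle points stand, the transition state is central in both channels.

How evenly the bonds change is put side by side next: the synchronicity at the transition state of channel 2, 0.85, is larger than that at the transition state of channel 1, 0.54.

Now the energies. For what comes next, energies are given in electronic energy at B3LYP-D3/TZVP in the gas phase, unless something else is named, and a barrier is counted from the separate reactants, each as the data set optimised it on its own. The energies are the RGD1 data set's own, at B3LYP-D3/TZVP; the set assigned each saddle point to its reaction with a trained classifier and reports no path followed from any of them at a DFT level; bond orders and charges are ours, at B3LYP-D3(BJ)/def2-SVP on the data set's geometries. The computed barriers compare as follows: from channel 1 to channel 2 the barrier in electronic energy at B3LYP-D3/TZVP in the gas phase (above the separate reactants, each as the data set optimised it on its own) goes up by 13.5 kcal/mol, from 39.0 kcal/mol to 52.5 kcal/mol. As the verdict, channel 1 has the lower barrier of the two channels told here. For the two product sides, the reaction energy in electronic energy at B3LYP-D3/TZVP in the gas phase (between the molecules of the two sides, each as the data set optimised it on its own) on channel 2, 8.8 kcal/mol, is lower than that on channel 1, 25.6 kcal/mol.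

The bond common to both channels is C5-O7, and for it the share of its change in bond order that C5-O7 has made at the transition state of channel 1, 31%, is smaller than that at the transition state of channel 2, 55%. Does the share that this bond has made go along with the barrier here? In this pair the lower barrier in electronic energy at B3LYP-D3/TZVP in the gas phase goes with the smaller share of its change in bond order that C5-O7 has made at the transition state.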